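In `[H]/[N:2]=[C:7](\C)N` the carbon C7 carries a methyl group and an amino group and is double-bonded to N2, which bears a hydrogen. In `C[C:3](=[NH:5])[CH3:4]` the carbon C3 carries two methyl groups, one of them C4, and is double-bonded to N5, which bears H5. Both reactants thus hold a carbon-nitrogen double bond with a hydrogen on its nitrogen, and all four structures are drawn without formal charges. The step as drawn is `[H]/[N:2]=[C:7](\C)N.C[C:3](=[NH:5])[CH3:4]>>C[C:3]#[N:5].C[C:7](N)([NH2:2])[CH3:4]`.

Reading across the arrow, the methyl group C4 leaves C3 and ends on C7, while H5 leaves N5 and ends on N2. Two bonds form, C7-C4 and N2-H5, and two break, C4-C3 and H5-N5. C7-N2 drops to a single bond, and C3-N5 is a triple bond in `C[C:3]#[N:5]`, where C3 keeps one methyl group. In `C[C:7]([CH3:4])(N)[NH2:2]` the carbon C7 carries two methyl groups and two amino groups.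

At the saddle point the reacting atoms C7, N2, H5, N5, C3 and C4 form a ring of six atoms. That saddle point and the minima on both sides were optimised at B3LYP-D3(BJ)/def2-SVP, and every other level here is a single point on those geometries. How high does the saddle point lie, and how far does the number differ from level to level? What separates the two sides in energy at each level? The level is B3LYP-D3(BJ)/def2-SVP in the gas phase and the energies are given in electronic energy, unless something else is named; a barrier is counted from the separated molecules.

Two further levels stand on these geometries. Set against B3LYP-D3(BJ)/def2-SVP, M06-2X/def2-TZVP//B3LYP-D3(BJ)/def2-SVP raises the barrier, counted from the separated molecules, by 6.5 kcal/mol, both in electronic energy in the gas phase. For the second single point, set against B3LYP-D3(BJ)/def2-SVP, ωB97M-V/def2-TZVP//B3LYP-D3(BJ)/def2-SVP raises the barrier, counted from the separated molecules, by 7.9 kcal/mol, both in electronic energy in the gas phase.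

The barriers themselves come next. The geometry's own level yields a barrier in electronic energy above the separated molecules at B3LYP-D3(BJ)/def2-SVP in the gas phase that comes to 60.9 kcal/mol. The first single point yields a barrier in electronic energy above the separated molecules at M06-2X/def2-TZVP//B3LYP-D3(BJ)/def2-SVP in the gas phase that comes to 67.5 kcal/mol. The second yields a barrier in electronic energy above the separated molecules at ωB97M-V/def2-TZVP//B3LYP-D3(BJ)/def2-SVP in the gas phase that comes to 68.8 kcal/mol.

What remains is the energy between the two sides, `[H]/N=C(\C)N` with `CC(C)=N` against `CC#N` with `CC(C)(N)N`. The geometry's own level yields a 2.4 kcal/mol reaction energy in electronic energy between the separate, relaxed molecules of the two sides at B3LYP-D3(BJ)/def2-SVP in the gas phase. The first single point yields a -2.2 kcal/mol reaction energy in electronic energy between the separate, relaxed molecules of the two sides at M06-2X/def2-TZVP//B3LYP-D3(BJ)/def2-SVP in the gas phase. The second yields a -0.9 kcal/mol reaction energy in electronic energy between the separate, relaxed molecules of the two sides at ωB97M-V/def2-TZVP//B3LYP-D3(BJ)/def2-SVP in the gas phase.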